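`C1CC[C:4]([CH3:5])([O:2][CH:1]=[O:3])C1`

The ring carbon C4 in `[CH3:5][C:4]1([O:2][CH:1]=[O:3])CCCC1` bears no hydrogen. Besides its ring neighbours it carries two groups: the methyl carbon C5, with H5 among its hydrogens, and the formate oxygen O2. O2 is joined to the formyl carbon C1, and C1 also carries the carbonyl oxygen O3. So O3 and H5 sit at the two ends of a chain of atoms running through C1, O2, C4 and C5. The reaction as drawn is `C1CC[C:4]([CH3:5])([O:2][CH:1]=[O:3])C1>>C1CC[C:4](=[CH2:5])C1.[O:2]=[CH:1][OH:3]`.

As drawn, from left to right, this step is an ester pyrolysis (syn elimination of an acid from a carboxylic or carbonic ester).

H5-O3 forms, while H5-C5 and C4-O2 break. C5-C4 rises to a double bond and O2-C1 rises to a double bond, while C1-O3 drops to a single bond. The ring compound `[CH2:5]=[C:4]1CCCC1` has C4 and C5 as the ends of that double bond, and the acid `[O:2]=[CH:1][OH:3]` carries the former H5 on O3. The reacting atoms form a ring of six atoms at the transition state.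

The forecaster reasoned that all these changes would run in one stage. It reasoned that H5 would have to cross a long distance in the ring, so H5-C5 should change before H5-O3. The forecaster expected the tertiary carbon C4 to support cation-like character, and that should lower the barrier. The transition state should be central, with C4-O2 stretched and H5 near the middle of its transfer.

For the numbers, the level is B3LYP-D3(BJ)/def2-SVP in the gas phase and the energies are given in electronic energy, unless something else is named; a barrier is counted from the minimum at the reactant end of the path. The bond orders are of Wiberg's kind, in the IAO basis.

Look at H5 and at C4-O2: 5% into the stretch of the path in which the bonds change, the electronic energy at B3LYP-D3(BJ)/def2-SVP in the gas phase stands at 14.7 kcal/mol above the minimum at the reactant end of the path; H5-O3 is 1.96 Å long (bond order 0.03), H5-C5 is 1.09 Å long (0.91), C4-O2 is 1.64 Å long (0.77).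

Where does the transition state lie? The transition state comes at 71% of the stretch of the path in which the bonds change. The blind forecast that the transition state would be central holds: judged by how far the bond changes have come at the transition state, 51% on average (under 40% early, over 60% late), the transition state is central; the per cent of the stretch says where it lies on the way, which is another measure.

The climb to that saddle point comes out as a 44.6 kcal/mol barrier in electronic energy above the minimum at the reactant end of the path at ωB97M-V/def2-TZVP//B3LYP-D3(BJ)/def2-SVP in the gas phase. Beside it stands a 39.9 kcal/mol barrier in electronic energy above the minimum at the reactant end of the path at B3LYP-D3(BJ)/def2-SVP in the gas phase. The blind forecast of 39.0 kcal/mol for the barrier in electronic energy above the minimum at the reactant end of the path at B3LYP-D3(BJ)/def2-SVP in the gas phase was 0.9 kcal/mol too low, which counts as a hit.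

Now the two bonds at H5. H5-C5 reaches half of its change at 74% of the stretch of the path in which the bonds change, and H5-O3 reaches half of its change at 76% of that stretch. On their sequence, the blind forecast that H5-C5 would change before H5-O3 along the path stays open: the calculation does not settle it.

Turning to the carbon-oxygen bond, C4-O2 reaches half of its change at 53% of the stretch of the path in which the bonds change. At the transition state, H5-C5 is less advanced than C4-O2, and at the transition state, H5-O3 is less advanced than C4-O2. As for the path as a whole, the blind forecast that the path would run in one stage holds: along the path the bonds change in one stage.

Back to H5 and C4-O2: 76% into the stretch of the path in which the bonds change, the electronic energy at B3LYP-D3(BJ)/def2-SVP in the gas phase stands at 39.0 kcal/mol above the minimum at the reactant end of the path; H5-O3 is 1.33 Å long (bond order 0.38), H5-C5 is 1.33 Å long (0.45), C4-O2 is 2.29 Å long (0.13).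

The point at 76% of that stretch is not the path's end: its energy stands 27.7 kcal/mol above the minimum at the product end of the path. The step has a reaction energy in electronic energy between the minima at the two ends of the path at B3LYP-D3(BJ)/def2-SVP in the gas phase that comes to 11.3 kcal/mol.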